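At what point of its path does the saddle point of the step `COC(=O)CC[C@@:3]1([O:9]C)[N:8]=[N:5]1>>COC(=O)CC[C:3][O:9]C.[N:8]#[N:5]` lie, how does that point go with the reaction energy inside the class of the step and from class to class, and does this step go with its class?

C3-N8 and C3-N5 are the two bonds that break, and no new bond has to be made between atoms that start apart. The step drawn here, read from left to right, is a loss of dinitrogen from a diazirine to a carbene.

The reactant is a three-membered ring of one carbon and two nitrogens, with a double bond between the two nitrogens. In the labelled structure the ring carbon is C3 and the ring nitrogens are N8 and N5, so C3 starts with one bond to each nitrogen and two bonds outside the ring. One of these outer bonds goes to O9, the oxygen of a methoxy group. The other goes to a chain of two methylene groups, and that chain ends in the carbonyl carbon of a methyl ester. N8 and N5 carry no substituent: each is bonded only to C3 and to the other nitrogen.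

Breaking C3-N8 and C3-N5 opens the ring and removes both nitrogens from C3 in the same step. The third side of the ring, N8-N5, stays within the departing molecule. That molecule is dinitrogen, made of N8 and N5 alone, and its N8-N5 link is drawn as a triple bond where the ring has a double bond. The other product holds every remaining atom. Its C3 is bonded to O9 and to the neighbouring methylene group, two bonds as drawn where the reactant has four. C3 is the carbene carbon. C3-O9 is drawn as a single bond on both sides of the arrow, and the methyl group stays on O9. No bond of the ester group or of the chain changes as drawn. The oxygen O9 stands directly on C3, while the ester group stands two methylene groups away from it.

Counted from the minimum at the reactant end of the path, the energies are electronic, at B3LYP-D3(BJ)/def2-SVP in the gas phase; how far a bond has come is measured by the share made of its change in Wiberg bond order from end to end of the path. 26.7 kcal/mol up to the saddle point, -5.1 kcal/mol from end to end of the path. At the saddle point C3-N8 measures 1.98 Å (bond order 0.56) and C3-N5 measures 1.67 Å (bond order 0.74). There the two breaking bonds have come 31% of their way on the mean; in its class, 54 steps computed alike, the median is 37% and eight of ten lie between 31% and 42%: this step lies at the lower edge of that span, within a point of its end. Cut in two at their median reaction energy, +2.2 kcal/mol, these steps part so: the half with the lower reaction energies has its saddle points at a median of 35%, the other half at 41%: in this class the bonds have come less far at the saddle points of the steps with the lower reaction energies; this step is of the half with the lower reaction energies. Three classes, computed alike and ordered by their median reaction energies, each with that median and, behind it, the median of how far the bonds have come at its saddle points: a 1,3-dipolar cycloaddition of a nitrile imine to a carbonyl group, 54 steps: -42.9 kcal/mol, 26%; a 1,4-shift of a hydrogen from the syn alkyl group of a carbonyl oxide to its end oxygen, 39 steps: -17.0 kcal/mol, 43%; this step's class, 54 steps: +2.2 kcal/mol, 37%. A next step of this step's class has 6 points to allow for around the class's median: eight of ten or more of its steps keep within that; less far the lower that next step's reaction energy. At the more reliable ωB97M-V/def2-TZVP the median reaction energy for this step's class would be about -3 kcal/mol in place of +2.2 kcal/mol, so over half of the steps counted for it are downhill, not uphill.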